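The forecaster thought at once of a ring closing in a single event with no intermediate along the way. Let us put the two molecules on the whiteboard and go slowly. Partner A is `[O-:7][N+:6]#[C:3]c1ccc(F)cc1`, which bears C3, N6 and O7, and partner B is `C/[CH:4]=[CH:5]/Cl`, which bears C4 and C5. The whole change, with labels, is `Fc1ccc([C:3]#[N+:6][O-:7])cc1.C/[CH:4]=[CH:5]/Cl>>C[C@@H:4]1[C:3](c2ccc(F)cc2)=[N:6][O:7][C@H:5]1Cl`. Reading the drawing, C3 carries the fluorophenyl ring and is joined to N6, which in turn is joined to O7. On the other molecule C4 bears the methyl group and C5 bears the chlorine. C3-C4 forms and O7-C5 forms, so the product holds a ring of five atoms made of C3, C4, C5, O7 and N6.

Now the reasoning made from the structures alone. The forecaster reasoned that the electronic cost of such a ring closure would be small, and it reasoned that tying two free molecules into one ordered arrangement would cost entropy and push the free energy up. The forecaster assumed that the aryl group on C3 would stabilise its molecule and so add somewhat to the climb. In the forecaster's view the fluorine would matter hardly at all. The forecaster judged that the methyl and chlorine groups would give the double bond only weak help. For the geometry, the forecaster pictured C3 as the electrophilic end and C4 as the more nucleophilic carbon of the double bond. It reasoned that the carbon-carbon contact would therefore be the tighter of the two. The oxygen end was expected to be the softer and longer contact, and the chlorine on C5 was thought to delay its closure. The forecaster concluded that both molecules would be only partly deformed at the saddle point, and it concluded that the saddle point would be central on the path.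

We turn to the calculation, geometry before energy. The reacting atoms form a ring of five atoms at the saddle point, and the optimised structure has a single imaginary frequency of 415i cm-1. Along the carbon-carbon contact we find C3-C4 at 2.18 Å at the transition state. The forecast of 2.20 Å for C3-C4 was 0.02 Å too long, which counts as a hit. At the oxygen end the same structure shows O7-C5 at 2.36 Å. For this second contact, the forecast of 2.35 Å for O7-C5 was 0.01 Å too short, which counts as a hit. For scale, the path ends with C3-C4 at 1.52 Å at the product end of the path and O7-C5 at 1.40 Å.

How high is the climb? Before any energy goes on the board we fix the convention: barriers are counted from the separated molecules; unless something else is named they are given in free energy (low modes after Grimme, 1 M), in the gas phase, at ωB97M-V/def2-TZVP//B3LYP-D3(BJ)/def2-SVP. We split the electronic part between the two molecules, and the 19.9 kcal/mol of electronic energy to distort partner A, the 5.9 kcal/mol of electronic energy to distort partner B and the electronic interaction energy of -14.9 kcal/mol between them add up to the barrier of 10.9 kcal/mol in electronic energy above the separated molecules at B3LYP-D3(BJ)/def2-SVP in the gas phase. With the thermal terms included the calculation gives a barrier of 27.6 kcal/mol in free energy (low modes after Grimme, 1 M) above the separated molecules at ωB97M-V/def2-TZVP//B3LYP-D3(BJ)/def2-SVP in the gas phase. As to that height, the blind forecast of 26.0 kcal/mol for the barrier in free energy (low modes after Grimme, 1 M) above the separated molecules at ωB97M-V/def2-TZVP//B3LYP-D3(BJ)/def2-SVP in the gas phase was 1.6 kcal/mol too low, which counts as a hit. Beyond the saddle point lies a -36.3 kcal/mol reaction energy in free energy (low modes after Grimme, 1 M) between the separate, relaxed molecules of the two sides at ωB97M-V/def2-TZVP//B3LYP-D3(BJ)/def2-SVP in the gas phase.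

What remains is how far along the path the saddle point sits. One word on the bookkeeping: the charges are IAO charges and the bond orders are of Wiberg's kind, in the IAO basis, at B3LYP-D3(BJ)/def2-SVP. In these terms, C3-C4 has made 32% of its change in bond order at the transition state, and O7-C5 has made 21% of its change in bond order. On average the two forming bonds stand at 27% of their change in bond order. Along the path the bonds change in one stage. Regarding the place of the saddle point, the blind forecast that the transition state would be central does not hold: this is an early transition state.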